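Reacting atoms first, as drawn in `Fc1cc(F)cc([CH2:4][OH:1])c1.C[N:3]=[CH2:9]>>Fc1cc(F)cc([CH:4]=[O:1])c1.C[NH:3][CH3:9]`: C4 carries O1, H4, one further hydrogen and a phenyl ring with two fluorines, each meta to the ring carbon bonded to C4, while O1 carries H1. In the other molecule, N3 carries a methyl group and a double bond to C9, and C9 is a methylene end. The step drawn here, read from left to right, is an uncatalysed transfer of two hydrogens from an alcohol to an imine. Note to self on the species: the left side holds the alcohol `[OH:1][CH2:4]c1cc(F)cc(F)c1` and the imine `[CH2:9]=[N:3]C`, and the right side holds the aldehyde `[O:1]=[CH:4]c1cc(F)cc(F)c1` and dimethylamine `C[NH:3][CH3:9]`. H4 leaves C4 for C9: H4-C4 breaks and H4-C9 forms. H1 leaves O1 for N3: O1-H1 breaks and H1-N3 forms. C4-O1 rises to a double bond, and O1 ends as a carbonyl oxygen with no hydrogen on it. C9-N3 drops to a single bond. On the product side, C4 is the carbon of a formyl group and holds one hydrogen, C9 is a methyl carbon with three hydrogens, and N3 bears two methyl groups and the former H1. Reaction energies are differences between the separate, relaxed molecules of the two sides; one set of geometries, optimised at B3LYP-D3(BJ)/def2-SVP, serves both levels; the comparison is of electronic energies in the gas phase. This step's reaction energy reads -11.6 kcal/mol at B3LYP-D3(BJ)/def2-SVP and -10.1 kcal/mol at B3LYP-D3(BJ)/def2-TZVP, a shift of +1.5 kcal/mol. For this class (168 counted steps), the shift has its median at +2.1 kcal/mol; +1.2 kcal/mol to +3.2 kcal/mol holds eight of ten; among those counted, this step lies inside that span. On a further step of the class, add 2.1 kcal/mol to its reaction energy at B3LYP-D3(BJ)/def2-SVP to estimate the one at B3LYP-D3(BJ)/def2-TZVP, usually to within 1.1 kcal/mol (how far the span above reaches from its median); the margin is on the shift between the two levels alone, not on how accurate either level is. Worked on this step, -11.6 kcal/mol plus 2.1 kcal/mol makes -9.5 kcal/mol; the value computed at B3LYP-D3(BJ)/def2-TZVP is -10.1 kcal/mol, 0.6 kcal/mol away, inside the margin.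

How often such an estimate holds was counted on some computed cases of the class; for further cases it may hold less often.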